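Bonds to make and break, by atom label, in this step: `C[CH:7]=[C:2]=O.C1CO[CH:5]=[CH:4]C1>>C[C@@H:7]1[C:2](=O)[C@H:4]2CCCO[C@@H:5]12`. The step drawn here, read from left to right, is a [2+2] cycloaddition of a ketene with an alkene to a cyclobutanone. The new bonds are C7-C5 and C2-C4, and no atom leaves either molecule. C7-C2 drops to a single bond and C4-C5 drops to a single bond. On the left stands methylketene: C7 carries a methyl group and a hydrogen and is double-bonded to C2, and C2 is double-bonded to its oxygen. Its partner is dihydropyran, a six-membered ring of five carbons and one oxygen, with C4-C5 as its one double bond. C5 carries the ring oxygen and a hydrogen; C4 carries a hydrogen and a ring methylene group, the first of three in a row that lead round to the oxygen. The product is bicyclic: a four-membered ring of C7, C2, C4 and C5, with C2 as its carbonyl carbon, shares the C4-C5 edge with the six-membered ring. C7, C4 and C5 each carry one hydrogen and are drawn as stereocentres with a defined configuration. Each barrier stands above the separated molecules; every structure stays as optimised in the gas phase; a solvent model changes the energy alone; every barrier here is an electronic energy at B3LYP-D3(BJ)/def2-SVP. This step's barrier stands at 15.5 kcal/mol in the gas phase and at 12.4 kcal/mol in a conductor-like polarizable continuum model of toluene, and the shift is -3.1 kcal/mol. Taking the 79 counted steps of the class together, the median of the shifts is -1.7 kcal/mol, and -3.1 kcal/mol to -0.9 kcal/mol is the span of eight in ten; this step belongs to those counted and lies at the lower edge of that span. Should a further step of the class come up, the estimate of the barrier in the conductor-like model of toluene is the value in the gas phase less 1.7 kcal/mol; the margin that goes with the estimate is 1.4 kcal/mol, the span's greatest distance from the median; what the margin covers is the shift's spread among the counted steps, not a model's error; at 1.4 kcal/mol the margin is over half of the median's 1.7 kcal/mol: the rule says which way the barrier shifts rather than how far. With this step's own numbers the rule reads 15.5 kcal/mol less 1.7 kcal/mol, or 13.8 kcal/mol, while the conductor-like model of toluene gives 12.4 kcal/mol; the two lie 1.4 kcal/mol apart, inside the margin; the barrier in the gas phase, left as it is, lies 3.1 kcal/mol from the value computed in the conductor-like model of toluene.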